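`c1ccc(C[N+:6]([CH-:1][CH:2]=[CH2:4])=[CH2:5])cc1`

A benzyl group sits on N6, and this nitrogen carries a formal positive charge. Next to it stand C1, with a formal negative charge, and C5, a methylene end joined to N6 by a double bond. C1 bears a vinyl group made of C2 and C4, and its terminal carbon C4 is a second methylene end. The change is drawn as `c1ccc(C[N+:6]([CH-:1][CH:2]=[CH2:4])=[CH2:5])cc1>>c1ccc(C[N:6]2[CH:1]=[CH:2][CH2:4][CH2:5]2)cc1`.

What has to happen between left and right? The two methylene ends meet, and C5-C4 forms. C1-C2 gains double-bond character. N6-C5 drops to a single bond, and C2-C4 drops to a single bond. The benzyl group stays on N6 on both sides, and the formal charges of the left side are absent on the right. The product `C1=CN(Cc2ccccc2)CC1` holds a five-membered ring. The step drawn here, read from left to right, is a 1,5-electrocyclisation of a C-vinyl azomethine ylide.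

The drawing leaves two questions open. How high does the saddle point of this step stand, and from where, and by which method, is that height counted? Energies are given in electronic energy at ωB97M-V/def2-TZVP//B3LYP-D3(BJ)/def2-SVP in the gas phase, unless something else is named, and a barrier is counted from the reactant at its lowest located minimum. For this step the calculation finds a barrier of 10.3 kcal/mol in electronic energy above the reactant at its lowest located minimum at ωB97M-V/def2-TZVP//B3LYP-D3(BJ)/def2-SVP in the gas phase.

Which other starting point is there for the count? With one molecule on the left, there are no separated partners to count from. The path itself begins at a minimum, and the count from that point gives a barrier of 10.3 kcal/mol in electronic energy above the minimum at the reactant end of the path at ωB97M-V/def2-TZVP//B3LYP-D3(BJ)/def2-SVP in the gas phase.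

What happens to the number when the structures stay as they are and only the method of the energy changes? Keeping the structures of the saddle point and of the minima on both sides as B3LYP-D3(BJ)/def2-SVP gave them, the barrier in electronic energy above the reactant at its lowest located minimum in the gas phase is 11.7 kcal/mol at B3LYP-D3(BJ)/def2-SVP, 10.4 kcal/mol at B3LYP-D3(BJ)/6-31G(d), 10.4 kcal/mol at PBE0-D3(BJ)/def2-SVP, 10.9 kcal/mol at PBE0-D3(BJ)/def2-TZVP and 10.3 kcal/mol at ωB97M-V/def2-TZVP.

How does each of these stand beside the level that produced the geometries? Set against B3LYP-D3(BJ)/def2-SVP, B3LYP-D3(BJ)/6-31G(d)//B3LYP-D3(BJ)/def2-SVP lowers the barrier, counted from the reactant at its lowest located minimum, by 1.3 kcal/mol, both in electronic energy in the gas phase. Next, set against B3LYP-D3(BJ)/def2-SVP, PBE0-D3(BJ)/def2-SVP//B3LYP-D3(BJ)/def2-SVP lowers the barrier, counted from the reactant at its lowest located minimum, by 1.3 kcal/mol, both in electronic energy in the gas phase. Last, set against B3LYP-D3(BJ)/def2-SVP, PBE0-D3(BJ)/def2-TZVP//B3LYP-D3(BJ)/def2-SVP moves the barrier, counted from the reactant at its lowest located minimum, by 0.8 kcal/mol, which counts as about the same, both in electronic energy in the gas phase.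

Where does the step lead, once C5-C4 has closed the ring? The step has a -37.2 kcal/mol reaction energy in electronic energy between the minima at the two ends of the path at B3LYP-D3(BJ)/def2-SVP in the gas phase. The path has a -44.5 kcal/mol reaction energy in electronic energy between the minima at the two ends of the path at ωB97M-V/def2-TZVP//B3LYP-D3(BJ)/def2-SVP in the gas phase.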